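`CC(C)O[C:8]1=[CH:2][CH2:4][N:5]=[N:7][C@@H:6]1C`

C4-N5 and C6-N7 are the two bonds that have to break in the step `CC(C)O[C:8]1=[CH:2][CH2:4][N:5]=[N:7][C@@H:6]1C>>CC(C)O/[C:8]([CH:2]=[CH2:4])=[CH:6]/C.[N:5]#[N:7]`. The step drawn here, read from left to right, is a retro-Diels-Alder loss of dinitrogen from a 3,6-dihydropyridazine to a diene. The reactant is a six-membered ring with two adjacent nitrogen atoms and one carbon-carbon double bond. Starting from the nitrogen pair, N5 is double-bonded to N7 and joined to C4, a methylene carbon; C4 is joined to C2, which carries one hydrogen and is double-bonded to C8; C8 carries an isopropoxy group through its oxygen and is joined to C6; C6 carries a methyl group and one hydrogen, is a stereocentre as drawn, and closes the ring to N7. Two products stand on the right. One is dinitrogen, made of N5 and N7 alone, where N7-N5 rises to a triple bond. The other is an open-chain diene holding the four ring carbons. No atom pair that is unbonded on the left is bonded on the right. C4-C2 rises to a double bond, C2-C8 drops to a single bond, and C8-C6 rises to a double bond. C6 is no longer a stereocentre, and as drawn its methyl group and the isopropoxy group stand on opposite sides of C8-C6. The geometries come from B3LYP-D3(BJ)/def2-SVP and stay the same at both levels; a reaction energy is the difference between the separate, relaxed molecules of the two sides; all energies are electronic energies in the gas phase. At B3LYP/def2-SVP this step's reaction energy is -34.3 kcal/mol; at B3LYP-D3(BJ)/def2-SVP it is -29.8 kcal/mol; that is a shift of +4.5 kcal/mol. Within the class, over 345 counted steps, the shift has a median of +3.9 kcal/mol, eight of ten from +3.3 kcal/mol to +5.6 kcal/mol; among those counted, this step lies inside that span. For a further step of this class, the reaction energy at B3LYP-D3(BJ)/def2-SVP is estimated as the one at B3LYP/def2-SVP plus 3.9 kcal/mol, give or take 1.7 kcal/mol, that span's farthest reach from its median; what the margin covers is the shift's spread among the counted steps, not the error of either level. This step by the rule: -34.3 kcal/mol plus 3.9 kcal/mol comes to -30.4 kcal/mol; at B3LYP-D3(BJ)/def2-SVP the calculation gives -29.8 kcal/mol; 0.6 kcal/mol apart, inside the margin.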